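`[H]/[C-:9]=[N+:1](\N)[C:7]1(C)NO1`

C7-C9 forms and C7-N1 breaks. You read both changes off this reaction: `[H]/[C-:9]=[N+:1](\N)[C:7]1(C)NO1>>C[C:7]1(/[CH:9]=[N:1]/N)NO1`. What changes in this step is this: a carbon-carbon bond forms and a carbon-nitrogen bond breaks; the class of this step holds steps that start from one molecule, taken from a public data set and computed anew, that share one pattern of such changes with it. Membership goes by the changing bonds and by which of them share an atom, not by what else the molecule bears; the largest member has 10 non-hydrogen atoms. What do you have on the left? One molecule, drawn with two formal charges side by side: C9 carries the negative charge and N1 the positive one, and a double bond joins them. Look at C9: beyond N1 it bears a single hydrogen. What about N1? It has three neighbours: C9, an amino group and C7. Now turn to C7, the carbon that passes from N1 to C9. It bears a methyl group and belongs to a three-membered ring whose other two members are a nitrogen carrying a hydrogen and an oxygen. What is new on the right? The product is a neutral molecule with the new bond C7-C9: C9 now bears C7 and its hydrogen, N1 bears the amino group as its one substituent beyond C9, and both formal charges are gone. Both barriers are electronic energies in the gas phase, counted from the minimum at the reactant end of the path, on geometries from B3LYP-D3(BJ)/def2-SVP. 48.6 kcal/mol at M06-2X/def2-TZVP, 48.5 kcal/mol at ωB97M-V/def2-TZVP: this step's barrier moves by -0.1 kcal/mol between the two. That move has a median of -0.4 kcal/mol in its class (155 steps computed alike) and runs from -1.3 kcal/mol to +1.2 kcal/mol in eight of ten: this step lies inside that span. In the median the class hardly moves, by -0.4 kcal/mol: what matters is the allowance; for a next step computed alike expect the barrier at ωB97M-V/def2-TZVP within 1.6 kcal/mol of its barrier at M06-2X/def2-TZVP plus the class's median: in the class itself that held for eight of ten or more of the steps. With nothing added this step's barriers at M06-2X/def2-TZVP and at ωB97M-V/def2-TZVP lie 0.1 kcal/mol apart; once the median is added the distance is 0.3 kcal/mol (the sum: 48.2 kcal/mol): within the allowance; here the barrier at M06-2X/def2-TZVP taken as it is lies nearer than the sum. This step belongs to the 155 steps counted.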